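`C[C:2](=O)[O:9]/[CH:7]=[CH:8]\[CH:4]=[N:6]\Cc1ccccc1>>C[C:2](=O)[N:6](Cc1ccccc1)/[CH:4]=[CH:8]\[CH:7]=[O:9]`

`C[C:2](=O)[O:9]/[CH:7]=[CH:8]\[CH:4]=[N:6]\c1cccc(Cl)c1>>C[C:2](=O)[N:6](c1cccc(Cl)c1)/[CH:4]=[CH:8]\[CH:7]=[O:9]`

Each of the two reactions drawn here, read from left to right, is a 1,5-shift of an acyl group from oxygen to nitrogen.

What stays the same in both reactions is the chain that carries the acetyl group. Start at the acetyl carbon, C2, which sits on oxygen O9. O9 is bonded to C7, C7 is double-bonded to C8, C8 is singly bonded to C4, and C4 is double-bonded to nitrogen N6. So each starting molecule is an enol acetate and an imine in one open chain, with the acetyl carbon at one end and the imine nitrogen at the other.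

The bond work is the same in both. N6-C2 forms and O9-C2 breaks, which hands the acetyl group from oxygen to nitrogen. Along the chain, C7-O9 rises to a double bond, C8-C7 drops to a single bond, C4-C8 rises to a double bond, and N6-C4 drops to a single bond.

The one group that changes sits on N6, the atom that gains the new bond to C2. In the benzyl member, a methylene carbon links N6 to a plain phenyl ring. In the 3-chlorophenyl member, a ring carbon is bonded straight to N6, and the chlorine sits further off, at the meta position of that ring.

Each product is an amide at N6 with an aldehyde at C7, and O9 is the aldehyde oxygen.

The level B3LYP-D3(BJ)/def2-SVP and the gas phase apply to every barrier here; no structure is optimised anew for the other kind of energy: geometries and harmonic frequencies are those of B3LYP-D3(BJ)/def2-SVP; the zero of both barriers is the reactant at its lowest located minimum; at 1.0 kcal/mol or less a gap counts as too close to call; zero-point-corrected means that the zero-point energy of the harmonic vibrations is added to the electronic energy.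

The benzyl member comes to a barrier of 11.0 kcal/mol in electronic energy, the 3-chlorophenyl member to one of 13.4 kcal/mol, a gap of 2.4 kcal/mol with the benzyl member as the lower.

In the zero-point-corrected energy the calculation gives 11.1 kcal/mol for the benzyl member and 13.2 kcal/mol for the 3-chlorophenyl member: the two lie 2.1 kcal/mol apart, and the benzyl member has the lower barrier.

With the change of the kind of energy the benzyl member's barrier moves by +0.1 kcal/mol and the 3-chlorophenyl member's by -0.2 kcal/mol; with its sign, as the 3-chlorophenyl member's barrier less the benzyl member's, the gap reads +2.4 kcal/mol and then +2.1 kcal/mol: a move of 0.3 kcal/mol.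

For the 171 pairs counted in this class, which 150 reactions make up, the median size of a barrier's move is 0.2 kcal/mol, that of a gap's move 0.1 kcal/mol; 0.3 kcal/mol or less is the move of eight gaps in ten; the order that is called in electronic energy, in 104 pairs, stands in the zero-point-corrected energy in 100, is turned round in none and is too close to call in 4; this pair is one of those counted.

If a further pair of this class is in question, the estimate of the gap in the zero-point-corrected energy is the gap in electronic energy, to within 0.3 kcal/mol in eight cases of ten; a single barrier is another matter: its median move, 0.2 kcal/mol, is at least twice the gap's, 0.1 kcal/mol; none of these numbers says how accurate the harmonic treatment is.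

The gap of this pair moves by 0.3 kcal/mol, which lies within the 0.3 kcal/mol that covers eight cases of ten; the order of the two holds, with the benzyl member the lower in electronic energy as in the zero-point-corrected energy.

How often such an estimate holds was counted on some computed cases of the class; for further cases it may hold less often.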